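In `C1COC([C:6]#[N+:9][S-:8])O1.C[C:7](CC(F)(F)F)=[O:5]>>C[C@:7]1(CC(F)(F)F)[C:6](C2OCCO2)=[N:9][S:8][O:5]1`, which bonds have to be made and broken, and what sits at the atoms that carry them?

The bonds to be made are C6-C7 and S8-O5, and the drawing shows no bond broken outright. As drawn, from left to right, this step is a 1,3-dipolar cycloaddition of a nitrile sulfide to a carbonyl group. This way round is one of two ways in which these two partners could add; calculation alone does not settle which way such partners take in an experiment.

Start with the nitrile sulfide, `[S-:8][N+:9]#[C:6]C1OCCO1`. Its chain of three atoms runs C6, N9, S8, with a triple bond between C6 and N9, a formal positive charge on N9 and a formal negative charge on S8. C6 carries a five-membered ring of three carbons and two oxygens, and both of those oxygens stand on the ring carbon that is joined to C6. The partner, `C[C:7](=[O:5])CC(F)(F)F`, is a ketone. Its carbonyl carbon C7 bears a methyl group and a methylene group, and that methylene group carries a trifluoromethyl group; O5 is the carbonyl oxygen.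

In the product, `C[C@@:7]1(CC(F)(F)F)[O:5][S:8][N:9]=[C:6]1C1OCCO1`, the new bonds close a five-membered ring of C7, C6, N9, S8 and O5. Within that ring C6-N9 is drawn as a double bond. C7-O5 drops to a single bond. The formal charges on N9 and S8 are gone. C7 now bears four different groups, and the drawing gives it one configuration.

Barriers are told in electronic energy, at B3LYP-D3(BJ)/def2-SVP; a barrier is counted from the separated molecules; nothing was optimised in a solvent model: the gas-phase geometries are kept, and the energy in such a model is computed on them as they are. The barrier of this step is 11.1 kcal/mol in the gas phase, 15.2 kcal/mol in a conductor-like polarizable continuum model of acetonitrile; the shift with the change of medium is +4.1 kcal/mol. Across the 52 steps counted in this class, the median of the shifts is +3.8 kcal/mol, and +2.1 kcal/mol to +5.3 kcal/mol is the span of eight in ten; this step is not one of the counted; it lies within that span. Should a further step of the class come up, the barrier in the conductor-like model of acetonitrile is estimated as the one in the gas phase plus 3.8 kcal/mol, the margin being 1.7 kcal/mol (so far does the span reach from its median); the margin speaks of the shift alone and leaves open whether the continuum model is right. For the step at hand, 11.1 kcal/mol plus 3.8 kcal/mol gives 14.9 kcal/mol; the barrier computed in the conductor-like model of acetonitrile is 15.2 kcal/mol; the gap, 0.3 kcal/mol, lies inside the margin; without the 3.8 kcal/mol of the rule the gap is 4.1 kcal/mol.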